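What can be read off the drawing before anything is computed? The methoxy member runs `CC(C)[C:3]#[N+:8][O-:1].CO[C:9]#[CH:7]>>CO[c:9]1[o:1][n:8][c:3](C(C)C)[cH:7]1`. In `CC(C)[C:3]#[N+:8][O-:1]` an isopropyl group sits on C3, which is bonded to N8, and N8 carries O1. In `[CH:7]#[C:9]OC` the methoxy group sits on C9, and C7, the other alkyne carbon, bears only hydrogen. The cyclopropyl member keeps the first molecule and replaces that methoxy group by a cyclopropyl group, as `[CH:7]#[C:9]C1CC1`. The one change stands on an atom that gains a bond. Two bonds form, C3-C7 and O1-C9.

What should that one change do to the barrier? The forecaster reasoned that the methoxy oxygen would push electron density onto C7 and leave C9 positive. That polarization should pair C7 with the electrophilic C3 and C9 with the nucleophilic O1. A cyclopropyl group was expected to polarize the triple bond less, and the forecaster concluded that the methoxy member would have the lower barrier. The forecaster guessed a size for the gap between the two barriers as well.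

Here the level is ωB97M-V/def2-TZVP//B3LYP-D3(BJ)/def2-SVP in the gas phase, energies are told in electronic energy and a barrier is measured from the separated molecules, save where something else is named. The blind forecast that the methoxy member would have the lower barrier holds: the barrier in electronic energy above the separated molecules at ωB97M-V/def2-TZVP//B3LYP-D3(BJ)/def2-SVP in the gas phase for the cyclopropyl member, 14.5 kcal/mol, is higher than that for the methoxy member, 13.2 kcal/mol. On the size of the gap, the blind forecast of 2.5 kcal/mol for the gap by which the methoxy member would lie below the other, both barriers taken in electronic energy above the separated molecules at ωB97M-V/def2-TZVP//B3LYP-D3(BJ)/def2-SVP in the gas phase, came out 1.2 kcal/mol too large, which counts as a hit. Written from one member to the other, the barrier in electronic energy above the separated molecules at ωB97M-V/def2-TZVP//B3LYP-D3(BJ)/def2-SVP in the gas phase of the cyclopropyl member lies 1.3 kcal/mol above that of the methoxy member. Does the order of the two barriers hang on the level? With the energies taken where the geometries were made, the barrier in electronic energy above the separated molecules at B3LYP-D3(BJ)/def2-SVP in the gas phase for the methoxy member, 7.8 kcal/mol, is lower than that for the cyclopropyl member, 10.1 kcal/mol.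

Barriers alone leave open what happens at the transition state itself, and the terms for reading it have to be fixed. By bond order is meant the Wiberg bond order in the IAO basis, by charge the IAO charge, at B3LYP-D3(BJ)/def2-SVP. The group was changed on C9, and the bond to ask about is the one that C9 must form. O1-C9 at the transition state of the methoxy member, 2.65 Å, is longer than that bond at the transition state of the cyclopropyl member, 2.45 Å. And the bond at the other end of the alkyne? The two members are about the same in the C3-C7 distance and the charge on C3, all at the transition state. How far along the path does each transition state stand? The transition state is early in both members.

Where does each path end? The drawn products are `CO[c:9]1[cH:7][c:3](C(C)C)[n:8][o:1]1` and `CC(C)[c:3]1[cH:7][c:9](C2CC2)[o:1][n:8]1`, each with C3, N8, O1, C9 and C7 in one ring. What energy separates them from their starting molecules? The reaction energy in electronic energy between the separate, relaxed molecules of the two sides at ωB97M-V/def2-TZVP//B3LYP-D3(BJ)/def2-SVP in the gas phase for the methoxy member, -94.6 kcal/mol, is lower than that for the cyclopropyl member, -86.0 kcal/mol.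

One question remains: how is charge spread over the reacting atoms at the transition state? Begin at the carbon that carries the varied group: the charge on C9 at the transition state of the methoxy member, 0.19 e, is more positive than that at the transition state of the cyclopropyl member, 0.01 e. At its neighbour in the alkyne unit, the charge on C7 at the transition state of the cyclopropyl member, -0.27 e, is more positive than that at the transition state of the methoxy member, -0.33 e. For the oxygen that must reach C9, the charge on O1 at the transition state of the methoxy member, -0.39 e, is more negative than that at the transition state of the cyclopropyl member, -0.34 e. Does the charge on O1 go with the barrier in this pair?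

In this pair the lower barrier in electronic energy above the separated molecules at ωB97M-V/def2-TZVP//B3LYP-D3(BJ)/def2-SVP in the gas phase goes with the more negative charge on O1 at the transition state.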